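The ring in which the bonds change holds five atoms at the saddle point of `COC(=O)[C:4]#[N+:2][N-:3]C.C1CC1[C:6]#[CH:7]>>COC(=O)[c:4]1[n:2][n:3](C)[cH:7][c:6]1C1CC1`: C4, N2, N3, C7 and C6. Read the two sides of the drawing before anything else. On the left, C4 carries the ester group and is triple-bonded to N2, N2 is joined to N3, and N3 carries a methyl group. In the alkyne, C6 carries the cyclopropyl ring and C7 carries a hydrogen. Two bonds form, C4-C6 and N3-C7. The triple bonds C4-N2 and C6-C7 end as bonds of the product ring. The step drawn here, read from left to right, is a 1,3-dipolar cycloaddition of a nitrile imine to an alkyne.

The structures alone leave three things open. How high does the saddle point stand above the two molecules? What is the reaction energy? How far do those two numbers differ from one level to another?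

The saddle point and the minima on both sides were optimised at B3LYP-D3(BJ)/def2-SVP, and each other level here is a single point on those structures. Unless something else is named, an energy here is an electronic energy at B3LYP-D3(BJ)/def2-SVP in the gas phase and a barrier is counted from the separated molecules. The first thing to pin down is the height, and the calculation finds a barrier of 5.3 kcal/mol above the separated molecules, in electronic energy at B3LYP-D3(BJ)/def2-SVP in the gas phase. Between the two ends of the step lies a reaction energy of -112.6 kcal/mol between the separate, relaxed molecules of the two sides, in electronic energy at B3LYP-D3(BJ)/def2-SVP in the gas phase.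

What does the dispersion term do to that barrier? At B3LYP-D3(BJ)/def2-SVP, in electronic energy, the D3(BJ) dispersion term lowers the barrier, counted from the separated molecules, by 6.7 kcal/mol. Next comes the single point with the term left out, which has a barrier of 12.0 kcal/mol above the separated molecules, in electronic energy at B3LYP/def2-SVP//B3LYP-D3(BJ)/def2-SVP in the gas phase. Its reaction energy is a reaction energy of -105.3 kcal/mol between the separate, relaxed molecules of the two sides, in electronic energy at B3LYP/def2-SVP//B3LYP-D3(BJ)/def2-SVP in the gas phase.

Does the basis set count for this saddle point? Now the dispersion-corrected functional stays and the basis set changes. That single point has a barrier of 8.6 kcal/mol above the separated molecules, in electronic energy at B3LYP-D3(BJ)/def2-TZVP//B3LYP-D3(BJ)/def2-SVP in the gas phase. Its reaction energy is a reaction energy of -103.1 kcal/mol between the separate, relaxed molecules of the two sides, in electronic energy at B3LYP-D3(BJ)/def2-TZVP//B3LYP-D3(BJ)/def2-SVP in the gas phase. In electronic energy in the gas phase, the change from B3LYP-D3(BJ)/def2-SVP to B3LYP-D3(BJ)/def2-TZVP//B3LYP-D3(BJ)/def2-SVP raises the barrier, counted from the separated molecules, by 3.3 kcal/mol.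

Is the number tied to one functional? Another functional, taken with the basis set of the optimisation, brings a barrier of 5.2 kcal/mol above the separated molecules, in electronic energy at PBE0-D3(BJ)/def2-SVP//B3LYP-D3(BJ)/def2-SVP in the gas phase. Its reaction energy is a reaction energy of -123.5 kcal/mol between the separate, relaxed molecules of the two sides, in electronic energy at PBE0-D3(BJ)/def2-SVP//B3LYP-D3(BJ)/def2-SVP in the gas phase. In electronic energy in the gas phase, the change from B3LYP-D3(BJ)/def2-SVP to PBE0-D3(BJ)/def2-SVP//B3LYP-D3(BJ)/def2-SVP moves the barrier, counted from the separated molecules, by 0.1 kcal/mol: the two values count as about the same.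

One more functional remains to be asked about, with two basis sets in turn. The first of these single points has a barrier of 8.5 kcal/mol above the separated molecules, in electronic energy at M06-2X/6-31G(d)//B3LYP-D3(BJ)/def2-SVP in the gas phase. Its reaction energy is a reaction energy of -118.7 kcal/mol between the separate, relaxed molecules of the two sides, in electronic energy at M06-2X/6-31G(d)//B3LYP-D3(BJ)/def2-SVP in the gas phase. In electronic energy in the gas phase, the change from B3LYP-D3(BJ)/def2-SVP to M06-2X/6-31G(d)//B3LYP-D3(BJ)/def2-SVP raises the barrier, counted from the separated molecules, by 3.2 kcal/mol. The second of them has a barrier of 10.1 kcal/mol above the separated molecules, in electronic energy at M06-2X/6-311+G(d,p)//B3LYP-D3(BJ)/def2-SVP in the gas phase. Its reaction energy is a reaction energy of -112.1 kcal/mol between the separate, relaxed molecules of the two sides, in electronic energy at M06-2X/6-311+G(d,p)//B3LYP-D3(BJ)/def2-SVP in the gas phase. In electronic energy in the gas phase, the change from B3LYP-D3(BJ)/def2-SVP to M06-2X/6-311+G(d,p)//B3LYP-D3(BJ)/def2-SVP raises the barrier, counted from the separated molecules, by 4.8 kcal/mol.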